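How high is the barrier of `[NH:3]=[CH2:8].C=[CH:4][CH:7](N)[OH:1]>>C=[CH:4][CH2:8][NH2:3].N[CH:7]=[O:1]`, and what does its transition state look like?

The forecaster pictured a cyclic group transfer at first sight of the structures. The drawing supplies the atoms for it. In the left-hand molecule O1 carries H1 and is bonded to C7, and C7 also bears an amino group and is joined to C4, an alkene carbon. In the imine on the same side, N3 is doubly bonded to C8. On the right, C8 is joined to C4 and N3 carries the former H1, and the fragment of C7 and O1 leaves as formamide with its amino group. Two bonds form, C8-C4 and N3-H1, and two break, C4-C7 and H1-O1. C7-O1 rises to a double bond and C8-N3 drops to a single bond. The reacting atoms O1, C7, C4, C8, N3 and H1 form a ring of six atoms.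

The forecaster reasoned that the amino group on C7 would push this fragmentation toward the amide carbonyl. It argued that a barrier should still remain because six atoms would have to align and a sigma bond would have to break. The forecaster judged that the strong driving force would place the transition state on the early side. It expected H1 to be part way across at that point, with H1-O1 still short and N3-H1 still long.

The calculation starts with the two molecules apart. Partner A is `C=[CH:4][CH:7](N)[OH:1]`, which bears O1, C4, H1 and C7, and partner B is `[CH2:8]=[NH:3]`, which bears N3 and C8. Orbital energies open the account: the calculation has the HOMO of partner A at -6.5 eV at B3LYP-D3(BJ)/def2-SVP and the LUMO of partner A at 0.0 eV at B3LYP-D3(BJ)/def2-SVP. Beside them stand the HOMO of partner B at -7.3 eV at B3LYP-D3(BJ)/def2-SVP and the LUMO of partner B at -0.4 eV at B3LYP-D3(BJ)/def2-SVP. Of the two possible pairings, the gap from the HOMO of partner B to the LUMO of partner A at B3LYP-D3(BJ)/def2-SVP, 7.3 eV, is larger than the gap from the HOMO of partner A to the LUMO of partner B at B3LYP-D3(BJ)/def2-SVP, 6.1 eV.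

Along the reaction coordinate, the path has a single stage, and the saddle point carries a single imaginary frequency of 933i cm-1. Energies come next, and energies are given in electronic energy at ωB97M-V/def2-TZVP//B3LYP-D3(BJ)/def2-SVP in the gas phase, unless something else is named, and a barrier is counted from the separated molecules. The step as a whole comes to a -24.3 kcal/mol reaction energy in electronic energy between the separate, relaxed molecules of the two sides at ωB97M-V/def2-TZVP//B3LYP-D3(BJ)/def2-SVP in the gas phase. With the saddle point and the minima on both sides kept as optimised at B3LYP-D3(BJ)/def2-SVP, the barrier in electronic energy above the separated molecules in the gas phase comes to 36.8 kcal/mol at B3LYP-D3(BJ)/def2-SVP, 47.2 kcal/mol at M06-2X/def2-TZVP and 48.7 kcal/mol at ωB97M-V/def2-TZVP. The blind forecast of 27.0 kcal/mol for the barrier in electronic energy above the separated molecules at ωB97M-V/def2-TZVP//B3LYP-D3(BJ)/def2-SVP in the gas phase was 21.7 kcal/mol too low.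

Now the geometry of that saddle point, bond by bond. The hydroxyl bond of partner A offers H1-O1 measuring 0.98 Å at the reactant end of the path and, in the optimised structure, H1-O1 measuring 1.33 Å at the transition state. The forecast of 1.15 Å for H1-O1 was 0.18 Å too short. For the bond that H1 enters, the path offers N3-H1 measuring 1.02 Å at the product end of the path, set beside N3-H1 measuring 1.16 Å at the transition state. The forecast of 1.40 Å for N3-H1 was 0.24 Å too long. The carbon skeleton shows C8-C4 measuring 2.08 Å and C4-C7 measuring 1.84 Å.

The motion across the saddle point is next. Of the stretching of the four forming and breaking bonds in the imaginary mode, H1-O1 makes up 55%. Of the stretching of the four forming and breaking bonds in the imaginary mode, N3-H1 makes up 34%.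

How far each bond has come needs a measure: charges are IAO charges and bond orders are Wiberg bond orders in the IAO basis, at B3LYP-D3(BJ)/def2-SVP. For the bonds that form, the bond order of C8-C4 at the transition state, 0.40, is smaller than that of N3-H1, 0.57. For the bonds that break, the bond order of C4-C7 at the transition state, 0.61, is larger than that of H1-O1, 0.32. The two remaining bonds of the ring carry a C7-O1 bond order of 1.28 at the transition state and a C8-N3 bond order of 1.49. C8-C4 has made 40% of its change in bond order, and N3-H1 has made 60% of its change in bond order. C4-C7 has made 38% of its change in bond order, and H1-O1 has made 62% of its change in bond order. On average the four forming and breaking bonds stand at 50% of their change in bond order. As to the position of the transition state along the path, the blind forecast that the transition state would be early does not hold: this is a central transition state.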